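`C[O:1][C:3](=[O:9])[CH:2]=O`

A: Two bonds decide this step. C3-C2 breaks and O9-C2 forms. The formyl carbon C2 leaves the ester carbon C3 and ends on the oxygen O9 that was the carbonyl oxygen of the ester. The reactant is `C[O:1][C:3](=[O:9])[CH:2]=O`, the product `C[O+:1]=[C-:3][O:9][CH:2]=O`.

B: And the rest of the labelled atoms?

A: As drawn, C3-O9 drops to a single bond, and O1-C3 rises to a double bond. In the product O1 carries a formal positive charge and C3 a formal negative one, with only two neighbours left on C3.

B: What does the saddle point look like?

A: C2, C3 and O9 form a three-membered ring of reacting atoms there. O1-C3 lies outside that ring.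

B: Where were the geometries found?

A: The saddle point and the minima on both sides were optimised at B3LYP-D3(BJ)/def2-SVP. All other levels are single points on those structures.

B: Then the open questions. How high is the barrier? How does that number differ when the level is changed?

A: The convention comes ahead of any number: barriers are counted from the minimum at the reactant end of the path; unless something else is named they are given in electronic energy, in the gas phase, at B3LYP-D3(BJ)/def2-SVP.

B: Start with the shifts. What happens when the dispersion term is left out of the energy?

A: For this saddle point, in electronic energy in the gas phase, the change from B3LYP-D3(BJ)/def2-SVP to B3LYP/def2-SVP//B3LYP-D3(BJ)/def2-SVP moves the barrier, counted from the minimum at the reactant end of the path, by 0.6 kcal/mol, which counts as about the same.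

B: Next level, with the other basis set?

A: Here, in electronic energy in the gas phase, the change from B3LYP-D3(BJ)/def2-SVP to M06-2X/def2-TZVP//B3LYP-D3(BJ)/def2-SVP lowers the barrier, counted from the minimum at the reactant end of the path, by 2.0 kcal/mol.

B: And the remaining one?

A: In that case, in electronic energy in the gas phase, the change from B3LYP-D3(BJ)/def2-SVP to ωB97M-V/def2-TZVP//B3LYP-D3(BJ)/def2-SVP lowers the barrier, counted from the minimum at the reactant end of the path, by 2.0 kcal/mol.

B: Now the barriers themselves, in the same order of levels.

A: For the migration of C2, with the saddle point and the minima on both sides kept as optimised at B3LYP-D3(BJ)/def2-SVP, the barrier in electronic energy above the minimum at the reactant end of the path in the gas phase comes to 57.6 kcal/mol at B3LYP-D3(BJ)/def2-SVP, 57.1 kcal/mol at B3LYP/def2-SVP, 55.6 kcal/mol at M06-2X/def2-TZVP and 55.6 kcal/mol at ωB97M-V/def2-TZVP.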